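In `FC(F)[c:11]1c[cH:4][cH:13][cH:6][c:7]1[O:2][CH2:8][CH:5]=[CH2:12]`, O2 links the ring carbon C7 to the allyl chain, which runs from C8 through C5 to C12, and C12 is the methylene end of the double bond. Two ring carbons stand beside C7: C11 carries the difluoromethyl group, and C6 carries only a hydrogen. Where can C12 land?

It can land on either carbon, and O2-C8 breaks in every case. On paths 1 and 2, C6-C12 forms, and the products are `[CH2:8]=[CH:5][CH2:12][C@@H:6]1[CH:13]=[CH:4]C=[C:11](C(F)F)[C:7]1=[O:2]` and `[CH2:8]=[CH:5][CH2:12][C@H:6]1[CH:13]=[CH:4]C=C(C(F)F)[C:7]1=[O:2]`. These are mirror images, and each of the two paths gives both from the achiral ether. On paths 3 and 4, C11-C12 forms, and both give `[CH2:8]=[CH:5][CH2:12][C@:11]1(C(F)F)[CH:1]=[CH:4][CH:13]=[CH:6][C:7]1=[O:2]`. In all four, C7-O2 rises to a double bond, C8-C5 rises to a double bond and C5-C12 drops to a single bond.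

What tells the two paths at one carbon apart? Their shape does. Six atoms form the ring at each transition state: a chair on paths 1 and 3, a boat on paths 2 and 4.

What would one expect from these structures? The forecaster reasoned that building a quaternary carbon at C11 past the difluoromethyl group would raise the C11 paths. The forecaster argued that a boat would bring eclipsing along the forming bond. It judged that this penalty would exceed the gap between the two ortho carbons. Both penalties should add on the boat at C11. The forecaster expected that the chair at C6 would lie lowest, with the chair at C11 next, the boat at C6 third and the boat at C11 last.

Now the four heights. Unless something else is named, an energy here is an electronic energy at ωB97M-V/def2-TZVP on geometries from B3LYP-D3(BJ)/def2-SVP in the gas phase, and a barrier is counted from the reactant at its lowest located minimum. The blind forecast that the barriers would rise in the order path 1, path 3, path 2 and path 4 holds as far as the calculation tells them apart: in rising order of the barrier in electronic energy above the reactant at its lowest located minimum at ωB97M-V/def2-TZVP//B3LYP-D3(BJ)/def2-SVP in the gas phase: path 1, 38.2 kcal/mol, and path 3, 38.8 kcal/mol, about the same; path 2, 42.9 kcal/mol; path 4, 44.7 kcal/mol.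

How do the two chairs stand, each on its own carbon? The barrier in electronic energy above the reactant at its lowest located minimum at ωB97M-V/def2-TZVP//B3LYP-D3(BJ)/def2-SVP in the gas phase of path 1 and that of path 3 lie 0.6 kcal/mol apart, which counts as about the same. Path 1 and path 3 lie too close to name a winner.

Each boat can be set beside path 1 as well. The barrier in electronic energy above the reactant at its lowest located minimum at ωB97M-V/def2-TZVP//B3LYP-D3(BJ)/def2-SVP in the gas phase of path 1 lies 4.7 kcal/mol below that of path 2. The barrier in electronic energy above the reactant at its lowest located minimum at ωB97M-V/def2-TZVP//B3LYP-D3(BJ)/def2-SVP in the gas phase of path 1 lies 6.5 kcal/mol below that of path 4.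

How far have the two bonds come at the four saddle points? The bond orders are of Wiberg's kind, in the IAO basis and the charges are IAO charges, at B3LYP-D3(BJ)/def2-SVP. The transition state is central in all four paths. For the C6 paths, on average the two forming and breaking bonds stand at 55% of their change in bond order at the transition state of path 1, and on average the two forming and breaking bonds stand at 57% of their change in bond order at the transition state of path 2. For the C11 paths, on average the two forming and breaking bonds stand at 54% of their change in bond order at the transition state of path 3, and on average the two forming and breaking bonds stand at 55% of their change in bond order at the transition state of path 4.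

Between the breaking bond and the forming bond, where does each path stand? With C6 as the target, at the transition state of path 1, O2-C8 is further along than C6-C12, and at the transition state of path 2, O2-C8 is further along than C6-C12. With C11 as the target, O2-C8 is further along than C11-C12 at the transition state of path 3, and O2-C8 is further along than C11-C12 at the transition state of path 4.

How evenly do the two bonds move? In rising order of the synchronicity at the transition state: path 4, 0.62, and path 2, 0.64, about the same; path 1, 0.70, and path 3, 0.70, about the same.

Now the charge on the ring carbon that receives C12. Paths 1 and 2 put C6 in view, with a charge of -0.16 e on C6 at the transition state of path 1 and a charge of -0.16 e on C6 at the transition state of path 2. Paths 3 and 4 put C11 in view, with a charge of -0.06 e on C11 at the transition state of path 3 and a charge of -0.07 e on C11 at the transition state of path 4.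

What remains is the step from the starting ether to each ring ketone. In rising order of the reaction energy in electronic energy between the separate, relaxed molecules of the two sides at ωB97M-V/def2-TZVP//B3LYP-D3(BJ)/def2-SVP in the gas phase: path 3, 8.6 kcal/mol, and path 4, 8.6 kcal/mol, and path 1, 9.3 kcal/mol, and path 2, 9.3 kcal/mol, about the same.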